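Start with the drawing and ask what stands at the reacting atoms: `CC(C)(c1ccoc1)[C:3]#[CH:8].C[S:7][OH:1]>>CC(C)(c1ccoc1)[C:3](=[CH2:8])[S@:7](C)=[O:1]`. The step drawn here, read from left to right, is a syn addition of a sulfenic acid to an alkyne over five centres, giving the vinyl sulfoxide. What does the left side hold? You have a terminal alkyne, whose C8 carries one hydrogen and whose C3 is bonded to a carbon bearing two methyl groups and a furan ring; that ring is attached through a carbon with no bond to the ring oxygen. Its partner is methanesulfenic acid, where S7 carries a methyl group and O1, and O1 carries H1. And the right side? You have one molecule, the vinyl sulfoxide, in which S7 carries the methyl group, O1 and C3, with its configuration drawn as a defined one. Which bonds are new? C3-S7 forms, and C8-H1 forms. Which bond is gone? O1-H1 breaks: H1 passes from O1 to C8, which becomes a methylene end with two hydrogens. C8-C3, a triple bond on the left, stands as a double bond on the right, and the sulfur-oxygen bond, single in the acid, is double in the sulfoxide. C3 ends with three neighbours: C8, S7 and the carbon bearing the two methyl groups. Reaction energies are differences between the separate, relaxed molecules of the two sides; only the level of the energy changes: the geometries are those of B3LYP-D3(BJ)/def2-SVP; the energies are electronic, in the gas phase. From B3LYP/def2-SVP to B3LYP-D3(BJ)/def2-SVP this step's reaction energy goes from -17.2 kcal/mol to -27.6 kcal/mol; the shift is -10.4 kcal/mol. For this class (289 counted steps), shifts run from -9.7 kcal/mol to -5.6 kcal/mol in eight cases of ten, with a median of -7.2 kcal/mol; this step, one of those counted, lies under that span. Given a further step of the class, the class's rule gives its reaction energy at B3LYP-D3(BJ)/def2-SVP as the one at B3LYP/def2-SVP less 7.2 kcal/mol, give or take 2.5 kcal/mol, that span's farthest reach from its median; what the margin covers is the shift's spread among the counted steps, not the error of either level. Worked on this step, -17.2 kcal/mol less 7.2 kcal/mol makes -24.4 kcal/mol; the calculation at B3LYP-D3(BJ)/def2-SVP has -27.6 kcal/mol; the difference, 3.2 kcal/mol, is outside the margin.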